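The isopropyl member: `CC(C)[N+:5]([B-:7](F)(F)[CH2:8][CH:6]=[CH2:4])=[CH2:9]>>CC(C)[N:5]([B:7](F)F)[CH2:9][CH2:4][CH:6]=[CH2:8]`. The cyanomethyl member: `N#CC[N+:5]([B-:7](F)(F)[CH2:8][CH:6]=[CH2:4])=[CH2:9]>>N#CC[N:5]([B:7](F)F)[CH2:9][CH2:4][CH:6]=[CH2:8]`.

Each of the two reactions drawn here, read from left to right, is a transfer of the allyl group from boron to the imine carbon within the adduct of an allylborane with an imine, over a ring of six, giving an aminoborane.

The single change between the two structures is the group on N5: an isopropyl group in the isopropyl member, and a cyanomethyl group, a methylene carrying a cyano group, in the cyanomethyl member. All other atoms are the same in both. Each reactant is a neutral molecule with two formal charges. N5 carries the positive one; it bears the changed group, a single bond to B7 and a double bond to the methylene carbon C9. B7 carries the negative one; it bears two fluorines and an allyl chain bound through C8, which runs on through C6 to the terminal carbon C4. In both reactions C4-C9 forms and C8-B7 breaks. In the same step C4-C6 drops to a single bond, C6-C8 rises to a double bond, and N5-C9 drops to a single bond. The changed group stands on N5, which is neither end of C4-C9 nor of C8-B7: N5 lies directly between C9 and B7, the atoms where a bond forms and a bond breaks. Each product is a neutral aminoborane: N5 bears its group, a difluoroboryl group through B7, and a butenyl chain through C9, which runs on through C4 and C6 to the terminal carbon C8.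

The level and the medium stay the same throughout: B3LYP-D3(BJ)/def2-SVP, in the gas phase; no structure is optimised anew for the other kind of energy: geometries and harmonic frequencies are those of B3LYP-D3(BJ)/def2-SVP; the two barriers have the same kind of zero: the reactant at its lowest located minimum; no lower barrier is named where the two lie within 1.0 kcal/mol; zero-point-corrected means that the zero-point energy of the harmonic vibrations is added to the electronic energy.

In electronic energy the barrier is 7.1 kcal/mol for the isopropyl member and 3.3 kcal/mol for the cyanomethyl member: the cyanomethyl member has the lower barrier, by 3.8 kcal/mol.

In the zero-point-corrected energy, the isopropyl member has a barrier of 7.6 kcal/mol and the cyanomethyl member one of 3.9 kcal/mol; between the two lies a gap of 3.7 kcal/mol, the cyanomethyl member being the lower.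

The isopropyl member's barrier moves by +0.5 kcal/mol from electronic energy to the zero-point-corrected energy, the cyanomethyl member's by +0.6 kcal/mol; the gap between the two, counted as the cyanomethyl member's barrier less the isopropyl member's, changes from -3.8 kcal/mol to -3.7 kcal/mol, by 0.1 kcal/mol.

Across 101 counted pairs of 97 reactions in this class, a barrier's move has a median size of 0.3 kcal/mol, a gap's move one of 0.1 kcal/mol, and eight of ten gaps move by no more than 0.2 kcal/mol; where the gap is called in electronic energy, in 71 pairs, the order holds in the zero-point-corrected energy in 69, turns in none and is too close to call in 2; this pair is among those counted.

Turning to a further pair of the class, the gap in electronic energy stands for the gap in the zero-point-corrected energy, give or take 0.2 kcal/mol in eight cases of ten; a barrier by itself moves by 0.3 kcal/mol in the median, at least twice as far as a gap (0.1 kcal/mol); these numbers leave aside how near the harmonic treatment comes to the truth.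

This pair's own move of the gap, 0.1 kcal/mol, lies within the 0.2 kcal/mol that covers eight cases of ten; the order of the two holds, with the cyanomethyl member the lower in electronic energy as in the zero-point-corrected energy.

How often such an estimate holds was counted on some computed cases of the class; for further cases it may hold less often.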